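How much does the barrier of this step depend on the level of theory?

Let us start with the bonds: in `C[Si](C)(C)/[C:1](=[CH:4]/[C:5](C)=[N:9]/C)[CH3:6]>>C[Si](C)(C)[C:1](/[CH:4]=[C:5](/C)[NH:9]C)=[CH2:6]`, H6-N9 has to form and H6-C6 has to break. Look at where H6 begins. It sits on the methyl carbon C6, which is joined to C1, and C1 also carries the trimethylsilyl group. C1 is double-bonded to C4, C4 is joined to C5, and C5 is double-bonded to N9, which carries a methyl group. With H6 on N9, the chain has to be redrawn: C6-C1 rises to a double bond, C1-C4 drops to a single bond, C4-C5 rises to a double bond and C5-N9 drops to a single bond.

As drawn, from left to right, this step is a [1,5] sigmatropic shift of hydrogen from a methyl group, cis to the imine carbon and facing the lone pair of nitrogen, to the nitrogen of a 1-azadiene, giving a dienamine.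

Now to your question. Every number below belongs to a level, so we fix the structures next. The saddle point and the minima on both sides were optimised at B3LYP-D3(BJ)/def2-SVP; each other level named below is a single point on those geometries. The level is B3LYP-D3(BJ)/def2-SVP in the gas phase, the energies are given in electronic energy and a barrier is counted from the reactant at its lowest located minimum, unless something else is named.

Two questions are open. How high is the saddle point above the reactant? And how far apart do the numbers lie when other levels are applied to these structures?

For the geometry's own level, the calculation arrives at a 23.2 kcal/mol barrier in electronic energy above the reactant at its lowest located minimum at B3LYP-D3(BJ)/def2-SVP in the gas phase. Beside that barrier stands a reaction energy of 0.9 kcal/mol in electronic energy between the reactant and the product, each at its lowest located minimum at B3LYP-D3(BJ)/def2-SVP in the gas phase.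

The next level leaves out the dispersion term and keeps the basis set. Now the step has a 23.5 kcal/mol barrier in electronic energy above the reactant at its lowest located minimum at B3LYP/def2-SVP//B3LYP-D3(BJ)/def2-SVP in the gas phase. The reaction comes with a reaction energy of 1.3 kcal/mol in electronic energy between the reactant and the product, each at its lowest located minimum at B3LYP/def2-SVP//B3LYP-D3(BJ)/def2-SVP in the gas phase. At B3LYP-D3(BJ)/def2-SVP, in electronic energy, the D3(BJ) dispersion term moves the barrier, counted from the reactant at its lowest located minimum, by 0.3 kcal/mol: the two values count as about the same.

Now the basis set is exchanged, and the dispersion term stays out. Here we find a 27.2 kcal/mol barrier in electronic energy above the reactant at its lowest located minimum at B3LYP/6-31G(d)//B3LYP-D3(BJ)/def2-SVP in the gas phase. For the reaction, the entry is a reaction energy of 5.0 kcal/mol in electronic energy between the reactant and the product, each at its lowest located minimum at B3LYP/6-31G(d)//B3LYP-D3(BJ)/def2-SVP in the gas phase. From B3LYP-D3(BJ)/def2-SVP to B3LYP/6-31G(d)//B3LYP-D3(BJ)/def2-SVP the barrier, counted from the reactant at its lowest located minimum, rises by 4.0 kcal/mol; both barriers are in electronic energy in the gas phase.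

Let us bring the dispersion term back and exchange the basis set once again. The step then shows a 24.9 kcal/mol barrier in electronic energy above the reactant at its lowest located minimum at B3LYP-D3(BJ)/def2-TZVP//B3LYP-D3(BJ)/def2-SVP in the gas phase. Next to it comes a reaction energy of 0.9 kcal/mol in electronic energy between the reactant and the product, each at its lowest located minimum at B3LYP-D3(BJ)/def2-TZVP//B3LYP-D3(BJ)/def2-SVP in the gas phase. From B3LYP-D3(BJ)/def2-SVP to B3LYP-D3(BJ)/def2-TZVP//B3LYP-D3(BJ)/def2-SVP the barrier, counted from the reactant at its lowest located minimum, rises by 1.7 kcal/mol; both barriers are in electronic energy in the gas phase.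

Two other functionals remain, each on the basis set we have just reached. One of them yields a 26.9 kcal/mol barrier in electronic energy above the reactant at its lowest located minimum at M06-2X/def2-TZVP//B3LYP-D3(BJ)/def2-SVP in the gas phase. Its partner for the reaction is a reaction energy of 0.7 kcal/mol in electronic energy between the reactant and the product, each at its lowest located minimum at M06-2X/def2-TZVP//B3LYP-D3(BJ)/def2-SVP in the gas phase. From B3LYP-D3(BJ)/def2-SVP to M06-2X/def2-TZVP//B3LYP-D3(BJ)/def2-SVP the barrier, counted from the reactant at its lowest located minimum, rises by 3.7 kcal/mol; both barriers are in electronic energy in the gas phase.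

The remaining level in this series has a 26.7 kcal/mol barrier in electronic energy above the reactant at its lowest located minimum at ωB97X-D/def2-TZVP//B3LYP-D3(BJ)/def2-SVP in the gas phase. Alongside it stands a reaction energy of 1.3 kcal/mol in electronic energy between the reactant and the product, each at its lowest located minimum at ωB97X-D/def2-TZVP//B3LYP-D3(BJ)/def2-SVP in the gas phase. From B3LYP-D3(BJ)/def2-SVP to ωB97X-D/def2-TZVP//B3LYP-D3(BJ)/def2-SVP the barrier, counted from the reactant at its lowest located minimum, rises by 3.5 kcal/mol; both barriers are in electronic energy in the gas phase.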